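How high is the barrier for this alkyne and this azide, and how long are the new bonds at the saddle point?

Let us take it slowly and look at the drawn structures: `O(C[C:2]#[CH:5])C/C=C(/CCC=C(C)C)C.c1(ccc(C[N:8]=[N+:9]=[N-:6])cc1)F>>C(/COC[c:2]1[n:6][n:9][n:8]([cH:5]1)Cc1ccc(cc1)F)=C(/C)CCC=C(C)C`. The substrate ends in a terminal alkyne, C2 joined to C5, and C5 bears the hydrogen. C2 carries the methylene group next to the ether oxygen. In the fluorobenzyl azide, N8 carries the benzyl group, N9 is the central nitrogen and N6 is the terminal one. The product holds a five-membered triazole ring. Its new bonds are C5-N8 and C2-N6.

In kind, the step is a cycloaddition of an azide to a terminal alkyne that gives the 1,4-triazole.

Before any number, let us reason as a forecaster did. The forecaster was given the structures, the bonds that change, the method and the questions, but no number. The forecaster judged the two alkene units of the chain and the fluorobenzyl ring to be spectators. It reasoned that the alkyne was not strongly activated, with the ether oxygen exerting only a mild inductive pull through the methylene group. The forecaster judged the azide a simple alkyl type and thought the para fluorine too remote to matter. It expected the usual barrier of an unactivated azide and alkyne pair. The forecaster reasoned that azide and alkyne must both bend and that this distortion cost would dominate. It expected orbital interaction to repay that cost only in part. Attractive dispersion between the two fairly large partners should lower the value slightly.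

For the bonds, the forecaster reasoned that the terminal nitrogen N6 carried more of the nucleophilic density (a mistake, since the nucleophilic end of an azide is the substituted nitrogen, here N8) and was unhindered. It therefore expected C2-N6 to be the more advanced bond at the saddle point. It expected C5-N8 to be somewhat longer.

Now let us turn to the calculation. Numbers mean gas-phase electronic energy, measured from the separated molecules. Structures and energies come from OrbMol v2, which is a neural network potential. The potential stands in for ωB97M-V with def2-TZVPD. Geometries and energies both carry a correction from a small network taught on related steps at the potential's target DFT level.

Take the height of the step now. The calculation arrives at a barrier of 13.7 kcal/mol. The blind forecast of 18.0 kcal/mol for the barrier lay 4.3 kcal/mol too high. One starting conformer lies behind the barrier.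

The step as a whole comes with an energy of reaction of -81.7 kcal/mol between the separated, relaxed molecules of the two sides. The optimised product has C5-N8 at 1.35 Å at the end of the path and C2-N6 at 1.36 Å at the path's product end.

Now we can look at the saddle point itself. The charges and the Wiberg bond orders stem from GFN2-xTB. The new bonds there carry a bond order of 0.24 for C5-N8 in the transition structure and a bond order of 0.27 for C2-N6. For the bonds present in the reactants, the same structure has a bond order of 2.58 for C5-C2, a bond order of 1.47 for N8-N9 and a bond order of 2.06 for N9-N6.

That leaves your question on the distances. The optimised structure shows C5-N8 of length 2.16 Å in the transition state. The guess of 2.22 Å for C5-N8 ended up 0.06 Å too long. The other new bond appears as C2-N6 at 2.13 Å in the transition state. The forecast of 2.13 Å for C2-N6 proved right to the printed digit.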